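Begin with the drawing: `O=[N+]([O-])c1cccc(/[CH:1]=[CH:8]/[CH2:6][N:2]=[N+:4]=[N-:7])c1>>O=[N+]([O-])c1cccc([C@H:1]([N:7]=[N+:4]=[N-:2])[CH:8]=[CH2:6])c1`. C1 carries the aryl ring, and that ring has a nitro group meta to the chain. C8 is the middle carbon of the chain and bears one hydrogen. C6 is a methylene end, bound to the azide through N2. The other terminal nitrogen of the azide, N7, bears the formal negative charge. The step drawn here, read from left to right, is a [3,3]-sigmatropic shift of an allylic azide (Winstein rearrangement).

What must change? N7-C1 forms and N2-C6 breaks. C8-C1 drops to a single bond and C6-C8 rises to a double bond. Two things are still open. Does anything lie between the two ends of the path? And if nothing does, how do the forming and breaking bonds share the work?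

On the first question, the calculation is direct: the path has a single stage. The second needs a geometry and a measure. How long are the two bonds at the saddle point? The optimised structure has N7-C1 at 2.12 Å and N2-C6 at 2.24 Å at the transition state. For reference, the ends of the path supply N2-C6 measuring 1.48 Å at the reactant end of the path and N7-C1 measuring 1.48 Å at the product end of the path.

Distances give no common scale for the two bonds, and a scale is needed. Bond orders are Wiberg bond orders in the IAO basis and charges are IAO charges, at B3LYP-D3(BJ)/def2-SVP. How far has each bond come? N7-C1 has covered 37% of the way to its product bond order at the transition state, while N2-C6 has covered 71% of the way to its product bond order. As for the sequence, along the path N7-C1 lags behind N2-C6. How evenly do the two move? The computed answer is a synchronicity of 0.68 at the transition state. And where between reactant and product does this point lie? The two forming and breaking bonds have made 54% of their change in bond order on average at the transition state, and the saddle point is central.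

Does charge shift between the two atoms of the forming bond? The reactant structure has N7 with a charge of -0.18 e at the reactant end of the path and C1 with a charge of -0.13 e. Those two atoms then carry N7 with a charge of -0.32 e at the transition state and C1 with a charge of -0.03 e.

Only now comes the question of cost: how high is the passage, and where does it end? The level is PBE0-D3(BJ)/def2-SVP//B3LYP-D3(BJ)/def2-SVP in the gas phase and the energies are given in electronic energy, unless something else is named; a barrier is counted from the minimum at the reactant end of the path. For this step the calculation arrives at a 29.5 kcal/mol barrier in electronic energy above the minimum at the reactant end of the path at PBE0-D3(BJ)/def2-SVP//B3LYP-D3(BJ)/def2-SVP in the gas phase. The end of the step is given by a reaction energy of 4.2 kcal/mol in electronic energy between the minima at the two ends of the path at PBE0-D3(BJ)/def2-SVP//B3LYP-D3(BJ)/def2-SVP in the gas phase.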